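In `C[C:8](C)=[N+:5]=[N-:9].C/[CH:1]=[CH:6]\C1CCC1>>C[C:8]1(C)[N:5]=[N:9][C@@H:1](C)[C@H:6]1C1CCC1`, C8 carries two methyl groups and stands next to N5, which bears a positive formal charge. N9, at the end of the chain, bears a negative formal charge and carries no group at all. On the alkene, C1 carries a methyl group and C6 a cyclobutyl group, and each of these two carbons also keeps one hydrogen.

Which bonds change? C8-C6 forms, joining the carbon with two methyl groups to the carbon with the cyclobutyl group. N9-C1 forms as well, joining the end nitrogen to the carbon with the methyl group. C8-N5 drops to a single bond, and C6-C1 drops to a single bond. The product holds a five-membered ring of C8, N5, N9, C1 and C6. The step drawn here, read from left to right, is a 1,3-dipolar cycloaddition of a diazo compound to an alkene.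

Where do the structures behind the energies come from? The saddle point and the minima on both sides were optimised at B3LYP-D3(BJ)/def2-SVP. At the saddle point the reacting atoms form a ring of five atoms. Every other level named below is a single-point calculation on these optimised structures.

How high is the barrier, and what separates the two sides of the step? The setting, unless another is named: electronic energy, B3LYP-D3(BJ)/def2-SVP, the gas phase, with a barrier measured from the separated molecules. For the climb to the saddle point, the calculation arrives at a 10.9 kcal/mol barrier above the separated molecules, in electronic energy at B3LYP-D3(BJ)/def2-SVP in the gas phase. Between reactants and product lies a -35.4 kcal/mol reaction energy between the separate, relaxed molecules of the two sides, in electronic energy at B3LYP-D3(BJ)/def2-SVP in the gas phase.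

The dispersion term is the one thing that separates B3LYP-D3(BJ)/def2-SVP from B3LYP/def2-SVP. What does the step look like at the second of these? Here the step carries a 21.6 kcal/mol barrier above the separated molecules, in electronic energy at B3LYP/def2-SVP//B3LYP-D3(BJ)/def2-SVP in the gas phase. Its two sides are separated by a -24.7 kcal/mol reaction energy between the separate, relaxed molecules of the two sides, in electronic energy at B3LYP/def2-SVP//B3LYP-D3(BJ)/def2-SVP in the gas phase. At B3LYP-D3(BJ)/def2-SVP, in electronic energy, the D3(BJ) dispersion term lowers the barrier, counted from the separated molecules, by 10.7 kcal/mol.

What are the two numbers at PBE0-D3(BJ)/def2-TZVP? The climb comes out as a 12.7 kcal/mol barrier above the separated molecules, in electronic energy at PBE0-D3(BJ)/def2-TZVP//B3LYP-D3(BJ)/def2-SVP in the gas phase. For the two sides of the step there is a -40.6 kcal/mol reaction energy between the separate, relaxed molecules of the two sides, in electronic energy at PBE0-D3(BJ)/def2-TZVP//B3LYP-D3(BJ)/def2-SVP in the gas phase. In electronic energy in the gas phase, the change from B3LYP-D3(BJ)/def2-SVP to PBE0-D3(BJ)/def2-TZVP//B3LYP-D3(BJ)/def2-SVP raises the barrier, counted from the separated molecules, by 1.8 kcal/mol.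

Two levels remain, and they share one functional and differ in basis set. What does ωB97X-D/6-311+G(d,p) give? The saddle point stands at a 13.5 kcal/mol barrier above the separated molecules, in electronic energy at ωB97X-D/6-311+G(d,p)//B3LYP-D3(BJ)/def2-SVP in the gas phase. Reactants and product are separated by a -43.7 kcal/mol reaction energy between the separate, relaxed molecules of the two sides, in electronic energy at ωB97X-D/6-311+G(d,p)//B3LYP-D3(BJ)/def2-SVP in the gas phase. In electronic energy in the gas phase, the change from B3LYP-D3(BJ)/def2-SVP to ωB97X-D/6-311+G(d,p)//B3LYP-D3(BJ)/def2-SVP raises the barrier, counted from the separated molecules, by 2.6 kcal/mol.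

And ωB97X-D/def2-TZVP, the last of the series? The climb now comes out as a 15.9 kcal/mol barrier above the separated molecules, in electronic energy at ωB97X-D/def2-TZVP//B3LYP-D3(BJ)/def2-SVP in the gas phase. The two sides of the step are separated by a -40.4 kcal/mol reaction energy between the separate, relaxed molecules of the two sides, in electronic energy at ωB97X-D/def2-TZVP//B3LYP-D3(BJ)/def2-SVP in the gas phase. In electronic energy in the gas phase, the change from B3LYP-D3(BJ)/def2-SVP to ωB97X-D/def2-TZVP//B3LYP-D3(BJ)/def2-SVP raises the barrier, counted from the separated molecules, by 5.0 kcal/mol.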